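Which bonds have to be made, and which lose order, between the labelled atoms of this reaction: `O=C(C(F)(F)F)[C:9]#[N+:8][S-:7].C1CC[C:2](=[O:5])C1>>O=C(C(F)(F)F)[C:9]1=[N:8][S:7][C:2]2(CCCC2)[O:5]1`?

As drawn, from left to right, this step is a 1,3-dipolar cycloaddition of a nitrile sulfide to a carbonyl group.

Two bonds form: C9-O5 and S7-C2. Does any bond break outright? None does: C9-N8 drops to a double bond, and O5-C2 drops to a single bond.

Now take the molecules in turn. On the left you have `O=C([C:9]#[N+:8][S-:7])C(F)(F)F`, an open chain. Its labelled unit runs C9, N8, S7: C9 is triple-bonded to N8, N8 carries a formal positive charge, and S7, at the end of the chain, carries a formal negative charge and bears nothing further. What sits on C9? A carbonyl group whose carbon bears a trifluoromethyl group. That carbonyl group carries no label, and it stands unchanged on both sides of the arrow.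

The partner is `[O:5]=[C:2]1CCCC1`, cyclopentanone, a five-membered ring of carbon atoms. C2 is the ring's carbonyl carbon, O5 is the oxygen double-bonded to it, and a methylene group stands on each side of C2.

Which ends meet? The oxygen O5 joins the carbon end of the chain, C9, and the carbonyl carbon C2 joins the sulfur end, S7.

What is new in `O=C([C:9]1=[N:8][S:7][C:2]2(CCCC2)[O:5]1)C(F)(F)F`? A five-membered ring of C9, N8, S7, C2 and O5, and neither formal charge remains. C9 now bears O5 and its carbonyl group, with a double bond to N8. S7 links N8 to C2. C2 bears S7 and O5, and it is the one atom shared by the new ring and the old carbon ring.

B3LYP-D3(BJ)/def2-SVP, gas phase, for energies, geometries and harmonic frequencies alike; in this class two molecules meet at the saddle point, and both barriers count from the separated molecules.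

Vibrations keep half a quantum each even at absolute zero: the zero-point energy; its change on the way to the saddle point goes into the barrier.

In electronic energy 4.1 kcal/mol, with zero-point energy 5.0 kcal/mol: this reaction's correction comes to +0.9 kcal/mol.

Over 42 counted reactions of the class: a median of +1.2 kcal/mol, +0.9 kcal/mol to +1.8 kcal/mol for four in five.

Adding 1.2 kcal/mol to the electronic barrier of each of these reactions gave the one with zero-point energy to within 0.6 kcal/mol in at least four cases in five: the margin to keep.

For this reaction the sum is 5.3 kcal/mol, the computed barrier 5.0 kcal/mol: a gap of 0.3 kcal/mol, inside the margin.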